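`C[c:5]1[cH:9][cH:7]c(=O)o[cH:8]1.C[C:2]#[C:3]Br>>C[C:5]1=[CH:9][C@@H:7]2C(=O)O[C@H:8]1[C:2](C)=[C:3]2Br`

`O=c1o[cH:8][c:5](C(F)(F)F)[cH:9][cH:7]1.C[C:2]#[C:3]Br>>C[C:2]1=[C:3](Br)[C@@H:7]2C(=O)O[C@H:8]1[C:5](C(F)(F)F)=[CH:9]2`

Read from left to right, both reactions drawn here are of one class: each is a Diels-Alder reaction of a 2-pyrone with an alkyne.

Same in both reactions: the alkyne, the pyrone skeleton and the atoms that react. The alkyne carries a methyl group on C2 and a bromine on C3. The pyrone is a six-membered lactone ring: a ring oxygen, a carbonyl carbon beside it and four further ring carbons. Going round from the carbonyl carbon, the ring runs through C7, C9, C5 and C8 and back to the ring oxygen. C7 and C8 are the two ends of the diene.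

Two bonds form in each reaction: C7-C3 and C8-C2. No bond is drawn as breaking. In the ring, C7-C9 drops to a single bond, C5-C8 drops to a single bond, and C9-C5 rises to a double bond. C3-C2, the triple bond of the alkyne, is a double bond in the product.

The one change is the group on C5: a methyl group in the methyl member, a trifluoromethyl group in the trifluoromethyl member. C5 forms no new bond itself. It is next to C8, which gains a bond, and C9 lies between it and C7.

Each product is a bicyclic lactone with C7 and C8 as bridgeheads. Three two-atom bridges join them: C9 and C5, C3 and C2, and the carbonyl carbon with the ring oxygen.

Both members' barriers are counted from the separated molecules; a gap is called only where it is larger than 1.0 kcal/mol; one set of geometries, from the gas phase, serves both media; the kind of energy and the level stay the same throughout: electronic energy, at B3LYP-D3(BJ)/def2-SVP.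

For the methyl member the barrier in the gas phase is 20.1 kcal/mol, for the trifluoromethyl member it is 18.9 kcal/mol; the gap is 1.2 kcal/mol, and the lower barrier is the trifluoromethyl member's.

The methyl member comes to a barrier of 20.5 kcal/mol in a conductor-like polarizable continuum model of acetonitrile, the trifluoromethyl member to one of 19.7 kcal/mol; with 0.8 kcal/mol between the two, the barriers are too close to call.

From the gas phase to the conductor-like model of acetonitrile the methyl member's barrier moves by +0.4 kcal/mol and the trifluoromethyl member's by +0.8 kcal/mol; the trifluoromethyl member's barrier less the methyl member's makes a gap of -1.2 kcal/mol before the change and of -0.8 kcal/mol after, a move of 0.4 kcal/mol.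

Over 533 counted pairs, made of 315 reactions of this class, the sizes of the moves have these medians: 1.2 kcal/mol for a barrier, 0.5 kcal/mol for a gap; for eight of ten gaps the move is 0.9 kcal/mol or less; counted over the 344 pairs whose gap is called in the gas phase: the same order in the conductor-like model of acetonitrile in 308, the other order in none, too close to call in 36; this pair is among those counted.

When a further pair of the class is taken up, the gap in the conductor-like model of acetonitrile is usually found within 0.9 kcal/mol of the gap in the gas phase; against a gap's 0.5 kcal/mol, a barrier's own median move is 1.2 kcal/mol: twice as much or more; the 0.9 kcal/mol comes from the spread of the gaps' moves and says nothing of the error of the continuum model.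

For this pair the gap's move is 0.4 kcal/mol: within the 0.9 kcal/mol that covers eight cases of ten; the order of the two is called in the gas phase and too close to call in the conductor-like model of acetonitrile.

How often such an estimate holds was counted on some computed cases of the class; for further cases it may hold less often.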